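How high is the barrier when an acetyl group hops from carbon to oxygen in this diketone, and what does the transition state look like?

That is a good question, so let us take it slowly and start with what the forecaster could see. It had the two structures, the list of bonds that change and the question itself. It had no number from the calculation, so it could see no energy, no length and no bond order. Here is the reaction as drawn: `C[C:9](=[O:8])[CH:6](C)[C:7](C)=O>>C/[C:9]([O:8][C:7](C)=O)=[CH:6]/C`.

Read the left side first. C6 carries a methyl group and is bonded to both carbonyl carbons, C7 and C9, and each of those carries a methyl group too. O8 is the carbonyl oxygen on C9. On the right side, the acetyl group that holds C7 has left C6 and sits on O8. C7-C6 breaks, C7-O8 forms, C9-O8 drops to a single bond and C9-C6 rises to a double bond.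

The forecaster pictured a ring of the four atoms C9, O8, C7 and C6 at the transition state. It reasoned that a bond migrating across a double bond through such a ring with no catalyst would be costly. It expected the oxygen on C7 to accept some electron density and soften that cost a little. The forecaster reasoned that a carbon-carbon single bond traded for a carbon-oxygen single bond would roughly offset a carbonyl double bond traded for a carbon-carbon double bond. It reasoned that so small a driving force would place the transition state near the middle of the path. It expected C7-C6 to be stretched a good way past its equilibrium length. It also expected C7-O8 to be somewhat shorter at that point because the oxygen was the smaller atom.

Now let us turn to the calculation, and take the path as a whole. In the calculation, the path runs in one stage. Take the breaking bond next. The optimised structures start it at C7-C6 at 1.54 Å at the reactant end of the path and carry it to C7-C6 at 2.09 Å at the transition state. The forecast of 2.05 Å for C7-C6 came out 0.04 Å too short, which counts as a hit. For the other bond on C7, the optimised structures hold C7-O8 at 1.37 Å at the product end of the path and C7-O8 at 1.75 Å at the transition state. The forecast of 1.95 Å for C7-O8 came out 0.20 Å too long.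

Now we can come to the energies you asked about. For these, energies are given in electronic energy at ωB97M-V/def2-TZVP//B3LYP-D3(BJ)/def2-SVP in the gas phase, unless something else is named, and a barrier is counted from the minimum at the reactant end of the path. The step as a whole carries a reaction energy of 5.6 kcal/mol in electronic energy between the minima at the two ends of the path at ωB97M-V/def2-TZVP//B3LYP-D3(BJ)/def2-SVP in the gas phase. At this level, the step lies uphill of the rough balance that the forecaster expected. The climb itself comes out as a barrier of 52.1 kcal/mol in electronic energy above the minimum at the reactant end of the path at ωB97M-V/def2-TZVP//B3LYP-D3(BJ)/def2-SVP in the gas phase. The blind forecast of 42.0 kcal/mol for the barrier in electronic energy above the minimum at the reactant end of the path at ωB97M-V/def2-TZVP//B3LYP-D3(BJ)/def2-SVP in the gas phase came out 10.1 kcal/mol too low.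

That leaves the second half of your question, the look of the transition state. Here, the charges are IAO charges and the bond orders are of Wiberg's kind, in the IAO basis, at B3LYP-D3(BJ)/def2-SVP. The two bonds on C7 carry a bond order of 0.50 for C7-O8 at the transition state and a bond order of 0.39 for C7-C6. The two bonds on C9 carry a bond order of 1.30 for C9-C6 and a bond order of 1.39 for C9-O8. Among the atoms, the calculation takes the acyl carbon from C7 with a charge of 0.40 e at the reactant end of the path to C7 with a charge of 0.45 e at the transition state. The carbon it departs from goes from C6 with a charge of -0.19 e at the reactant end of the path to C6 with a charge of -0.29 e at the transition state. Now for the progress of the two bonds on C7. C7-O8 has covered 48% of the way to its product bond order, and C7-C6 has covered 60% of the way to its product bond order. The two forming and breaking bonds have made 54% of their change in bond order on average, with a synchronicity of 0.90 at the transition state. The blind forecast that the transition state would be central holds: this is a central transition state.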